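`C[n:6]1[n:4][n:3][c:9](C(F)(F)F)[n:2]1`

A methyl group sits on N6 and a trifluoromethyl group sits on C9 in the reaction as drawn, `C[n:6]1[n:4][n:3][c:9](C(F)(F)F)[n:2]1>>C[N-:6][N+:2]#[C:9]C(F)(F)F.[N:4]#[N:3]`. As drawn, from left to right, this step is a loss of dinitrogen from a 2,5-disubstituted tetrazole to a nitrile imine.

What does the reactant look like? It is a five-membered ring of four nitrogen atoms and one carbon atom, with two substituents and no formal charges. Going round the ring, the atoms run N6, N4, N3, C9, N2 and back to N6. N2 is bonded to N6 and to C9, so it stands between the two atoms that carry groups. N2, N3 and N4 carry no substituent. N4 is the neighbour of the methyl-bearing N6, and N3 is the neighbour of C9, which bears the trifluoromethyl group.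

What comes out on the right of the arrow? There are two molecules. One is dinitrogen, made of N4 and N3. The other is an open chain: the methyl group on N6, N6 joined to N2, N2 joined to C9, and the trifluoromethyl group on C9. In this chain N6 bears a formal negative charge and N2 a formal positive charge. Each group stays on the atom that held it in the ring.

Which bonds break? C9-N3 breaks and N6-N4 breaks. These are two bonds of the ring, and their loss splits it into two fragments. No new bond forms between atoms that were apart in the reactant.

What becomes of the bonds that remain between the reacting atoms? N4-N3 rises to a triple bond in the dinitrogen. C9-N2 rises to a triple bond in the chain. N2-N6 is the link that keeps the chain in one fragment.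

What stands at the ends of the two breaking bonds? C9-N3 has the trifluoromethyl group on its carbon end, and its nitrogen end carries no group. N6-N4 has the methyl group on N6, and N4 carries no group.

How far along the path do these two bonds stand at the saddle point, and where does this step stand among its like?

Energies are electronic, at B3LYP-D3(BJ)/def2-SVP in the gas phase, counted from the minimum at the reactant end of the path; how far a bond has come means the share made of its change in Wiberg bond order between the path's two ends. 45.1 kcal/mol is the barrier, +23.7 kcal/mol the reaction energy. The saddle point in numbers: C9-N3 1.79 Å (bond order 0.52) and N6-N4 2.28 Å (bond order 0.26). 71%: so far, on the mean, the two breaking bonds have come at the saddle point; over 74 steps of the class, computed alike, the median is 68%, and the middle eight tenths run from 67% to 71%: this step lies at the upper edge of that span. These steps split at their median reaction energy, +20.4 kcal/mol: the less uphill half has its saddle points at a median of 68%, the other half at 69%: in this class the two halves do not part clearly; this step is of the more uphill half. From class to class: of the 87 classes computed alike, the third whose median reaction energies are the most downhill (-107.9 kcal/mol to -31.5 kcal/mol) has its classes' saddle points at a median of 27%, the middle third 39%, the third at the uphill end (-9.5 kcal/mol to +39.7 kcal/mol) 51%; this step's class, at +20.4 kcal/mol, is of the last third; for related steps textbooks know this direction, the more downhill the earlier the saddle point, as the Hammond postulate.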